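Question: given `C#[N+][NH-]` and `C#CCCC(=O)OC`, what are the two ways of joining them into a ring, and what can be said of their transition states?

In `[CH:1]#[N+:4][NH-:8]` the reacting ends are C1 and N8. C1 carries one hydrogen and is triply bonded to N4, which bears the formal positive charge. N8 carries one hydrogen and the formal negative charge. Neither end bears any other group, and N4 stands between them and takes no new bond in either orientation. In `COC(=O)CC[C:7]#[CH:6]` the reacting atoms are the two carbons of the triple bond. C6 carries one hydrogen. C7 carries a chain of two methylene groups that ends in the methyl ester group.

Each reacting end must bond to one carbon of the triple bond, and two orientations do this. In the substituted carbon at nitrogen path, `[CH:1]#[N+:4][NH-:8].COC(=O)CC[C:7]#[CH:6]>>COC(=O)CC[c:7]1[nH:8][n:4][cH:1][cH:6]1`, C1-C6 forms and N8-C7 forms, and the product is `COC(=O)CCc1ccn[nH]1`. In the substituted carbon at carbon path, `[CH:1]#[N+:4][NH-:8].COC(=O)CC[C:7]#[CH:6]>>COC(=O)CC[c:7]1[cH:1][n:4][nH:8][cH:6]1`, C1-C7 forms and N8-C6 forms, and the product is `COC(=O)CC[c:7]1[cH:1][n:4][nH:8][cH:6]1`. Both products hold a ring of five atoms built from C1, N4, N8, C6 and C7, and they differ in where the chain stands on it.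

The forecaster reasoned that the saturated chain would keep the ester group out of conjugation with the triple bond. The forecaster expected that the filled orbital of the three-atom molecule would be concentrated on C1. The empty orbital of the alkyne should be concentrated on C6. Matching these large lobes would pair C1 with C6 and would leave C7 to bond with N8. The rival pairing of C1 with C7 should be a poorer orbital match. The forecaster expected that the substituted carbon at nitrogen path would have the lower barrier.

Unless something else is named, barriers are counted from the separated molecules and given in electronic energy, in the gas phase, at ωB97M-V/def2-TZVP//B3LYP-D3(BJ)/def2-SVP. On the barriers, the blind forecast that the substituted carbon at nitrogen path would have the lower barrier does not hold: the barrier in electronic energy above the separated molecules at ωB97M-V/def2-TZVP//B3LYP-D3(BJ)/def2-SVP in the gas phase on the substituted carbon at nitrogen path, 8.3 kcal/mol, and that on the substituted carbon at carbon path, 9.2 kcal/mol, are about the same.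

Next come the two saddle points. The charges are IAO charges and the bond orders are of Wiberg's kind, in the IAO basis, at B3LYP-D3(BJ)/def2-SVP. The transition state of the substituted carbon at nitrogen path has its reacting atoms in a ring of five atoms. The two new bonds in the making show lengths of 2.37 Å for C1-C6 and 2.33 Å for N8-C7 at the transition state of the substituted carbon at nitrogen path. As for their progress, C1-C6 and N8-C7 are about equally far along at the transition state of the substituted carbon at nitrogen path.

In the rival orientation C1 meets C7 and N8 meets C6. The optimised structure has lengths of 2.28 Å for C1-C7 and 2.44 Å for N8-C6 at the transition state of the substituted carbon at carbon path. C1-C7 and N8-C6 are about equally far along at the transition state of the substituted carbon at carbon path. As to where the saddle points stand on the way from reactants to products, the transition state is early in both paths.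

For the gap between the two barriers, the barrier in electronic energy above the separated molecules at ωB97M-V/def2-TZVP//B3LYP-D3(BJ)/def2-SVP in the gas phase of the substituted carbon at carbon path and that of the substituted carbon at nitrogen path lie 0.9 kcal/mol apart, which counts as about the same. The substituted carbon at nitrogen path and the substituted carbon at carbon path lie too close to name a winner.

What sets the two saddle points apart comes next, one atom at a time. C1 meets a different alkyne carbon in each orientation. The charge on C1 at the transition state of the substituted carbon at carbon path, -0.14 e, is more positive than that at the transition state of the substituted carbon at nitrogen path, -0.17 e. At the other reacting end, the calculation has N8 with a charge of -0.35 e at the transition state of the substituted carbon at nitrogen path and N8 with a charge of -0.37 e at the transition state of the substituted carbon at carbon path. The alkyne carbon that carries the hydrogen appears as C6 with a charge of -0.25 e at the transition state of the substituted carbon at nitrogen path and as C6 with a charge of -0.21 e at the transition state of the substituted carbon at carbon path. The alkyne carbon that carries the chain appears as C7 with a charge of -0.05 e at the transition state of the substituted carbon at nitrogen path and as C7 with a charge of -0.07 e at the transition state of the substituted carbon at carbon path.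

Beyond the saddle points lie the two products, and for them the reaction energy in electronic energy between the separate, relaxed molecules of the two sides at ωB97M-V/def2-TZVP//B3LYP-D3(BJ)/def2-SVP in the gas phase on the substituted carbon at carbon path, -110.7 kcal/mol, is higher than that on the substituted carbon at nitrogen path, -114.2 kcal/mol.

A second pair of barriers comes from the method used for the geometries. The barrier in electronic energy above the separated molecules at B3LYP-D3(BJ)/def2-SVP in the gas phase on the substituted carbon at carbon path, 5.7 kcal/mol, is higher than that on the substituted carbon at nitrogen path, 3.9 kcal/mol.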